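`C[Si](C)(C)[CH:7]=[N+:3]=[N-:2].FC(F)[C:8]#[CH:4]>>C[Si](C)(C)[C@@H:7]1[N:3]=[N:2][C:8](C(F)F)=[CH:4]1`

`[CH2:7]=[N+:3]=[N-:2].FC(F)[C:8]#[CH:4]>>FC(F)[C:8]1=[CH:4][CH2:7][N:3]=[N:2]1`

The pair shown is made of two reactions of a single class: from left to right as drawn, a 1,3-dipolar cycloaddition of a diazo compound to an alkyne each time.

One swap separates the two drawings: the trimethylsilyl member carries a trimethylsilyl group on C7 where the hydrogen member carries a hydrogen atom. Left-hand side, each member: two molecules. One is the diazo compound, a chain of C7, N3 and N2, with C7 doubly bonded to N3, N3 doubly bonded to N2, a formal plus charge on N3 and a formal minus charge on N2. The other is the alkyne, with C8 triple-bonded to C4 and a difluoromethyl group on C8. Right-hand side, each member: one molecule, a ring of five atoms running C7, N3, N2, C8, C4 and back to C7. New on the right: C7-C4 forms and N2-C8 forms. No bond is gone outright, but C7-N3 drops to a single bond, and C4-C8, triple on the left, is drawn double on the right. The formal charges on N3 and N2 are gone. The swapped group sits directly on C7, an atom whose bonds change, on both sides: at the end of the chain on the left, and on the ring carbon between N3 and C4 on the right.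

Two reaction energies within 1.0 kcal/mol of each other are too close to call; otherwise the more negative one is named as the lower; a reaction energy is, for both members, the difference between the separate, relaxed molecules of the two sides, left-hand side subtracted from right-hand side; the reaction energies compared come from the single level B3LYP-D3(BJ)/def2-SVP, for the gas phase; reactants and products keep the structures optimised at B3LYP-D3(BJ)/def2-SVP, where their harmonic frequencies are computed as well; the conditions behind a free energy are an ideal gas at 1 atm for each molecule, and 298.15 K; both reactions join two molecules into one; the entropy lost with the free motion of two molecules enters only the free energy, with a plus sign.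

In electronic energy, -61.7 kcal/mol is computed as the reaction energy of the trimethylsilyl member, -58.6 kcal/mol as that of the hydrogen member: a difference of 3.1 kcal/mol, and the trimethylsilyl member lies lower.

The trimethylsilyl member has a reaction energy of -43.2 kcal/mol in free energy, the hydrogen member one of -41.4 kcal/mol: the trimethylsilyl member is lower in reaction energy by 1.8 kcal/mol.

On paper, the hydrogen member's reaction forwards and the trimethylsilyl member's backwards add up to an exchange, whose energy is the hydrogen member's reaction energy less the trimethylsilyl member's.

From electronic energy to free energy, +18.5 kcal/mol is the shift of the trimethylsilyl member's reaction energy and +17.2 kcal/mol that of the hydrogen member's; that takes the difference from +3.1 kcal/mol to +1.8 kcal/mol: a change of 1.3 kcal/mol.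

The count for this class covers 329 pairs built from 315 reactions: by size, reaction energies shift by 17.5 kcal/mol in the median and differences change by 0.5 kcal/mol; eight in ten differences change by no more than 1.3 kcal/mol; for the 261 pairs that can be ranked in electronic energy, the ranking in free energy is the same in 231, reversed in none and too close to call in 30; this pair was itself counted.

For a pair of the class that was not counted, the difference in electronic energy is kept as the estimate in free energy, with 1.3 kcal/mol either way covering eight cases out of ten; of the 261 ranked pairs the ranking survives in 231; one reaction energy alone shifts by 17.5 kcal/mol in the median, at least double the 0.5 kcal/mol of a difference; whether the harmonic treatment is right in itself, these counts do not say.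

Held against that rule, this pair's difference changes by 1.3 kcal/mol, within the rule's 1.3 kcal/mol; in electronic energy as in free energy, the lower reaction energy belongs to the trimethylsilyl member.

How often such an estimate holds was counted on some computed cases of the class; for further cases it may hold less often.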